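Two bonds have to be made in this step, `CCS/[CH:6]=[CH:3]/[CH:8]=[CH2:9].COC(=O)C[CH:7]=[O:2]>>CCS[C@@H:6]1[CH:3]=[CH:8][CH2:9][C@H:7](CC(=O)OC)[O:2]1`: C9-C7 and C6-O2. No bond breaks outright, yet the drawing asks for a reshuffle around them. C7-O2 drops to a single bond, C9-C8 drops to a single bond, C3-C6 drops to a single bond, and C8-C3 rises to a double bond. Read the partners this way: C9 is the methylene end of the diene `[CH2:9]=[CH:8]/[CH:3]=[CH:6]/SCC`, C6 is its other end and carries the sulfur, and C7 and O2 are the carbon and oxygen of the aldehyde group in `COC(=O)C[CH:7]=[O:2]`. Joining both ends of the diene to that aldehyde group closes a six-membered ring that contains O2, the product `CCS[C@@H:6]1[CH:3]=[CH:8][CH2:9][C@H:7](CC(=O)OC)[O:2]1`, with the ethylthio group on C6 and the side chain with the ester group on C7. As drawn, from left to right, this step is a hetero-Diels-Alder reaction of a diene with a heterodienophile.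

The saddle point and the minima on both sides were optimised at B3LYP-D3(BJ)/def2-SVP. At the saddle point the reacting atoms form a ring of six atoms, and the shape is endo. All the other levels here are single points on those structures. For anyone planning around this step, three plain questions are open. How high is the barrier at the level of the geometry? What do the other levels give for it? And how far does each of them stand from the geometry's own level?

What follows is electronic energy at B3LYP-D3(BJ)/def2-SVP in the gas phase, with each barrier counted from the separated molecules, wherever nothing else is named. Making C9-C7 and C6-O2 means crossing a barrier of 10.9 kcal/mol at B3LYP-D3(BJ)/def2-SVP in the gas phase, in electronic energy, above the separated molecules.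

The single points come next, one name after another. The calculation gives a barrier of 16.5 kcal/mol at M06-2X/6-311+G(d,p)//B3LYP-D3(BJ)/def2-SVP in the gas phase, in electronic energy, above the separated molecules. The next name appears with two basis sets, and its entry with the split-valence set is a barrier of 9.3 kcal/mol at PBE0-D3(BJ)/def2-SVP//B3LYP-D3(BJ)/def2-SVP in the gas phase, in electronic energy, above the separated molecules. Its partner entry is a barrier of 12.5 kcal/mol at PBE0-D3(BJ)/def2-TZVP//B3LYP-D3(BJ)/def2-SVP in the gas phase, in electronic energy, above the separated molecules. The remaining name also appears with two basis sets, and here the step has a barrier of 14.8 kcal/mol at ωB97X-D/def2-SVP//B3LYP-D3(BJ)/def2-SVP in the gas phase, in electronic energy, above the separated molecules. Beside it stands a barrier of 16.7 kcal/mol at ωB97X-D/6-311+G(d,p)//B3LYP-D3(BJ)/def2-SVP in the gas phase, in electronic energy, above the separated molecules.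

Now the balance between the two sides of the drawn reaction, in the same order. The geometry's own level gives a -29.0 kcal/mol reaction energy at B3LYP-D3(BJ)/def2-SVP in the gas phase, in electronic energy, between the separate, relaxed molecules of the two sides. The single points bring a -29.7 kcal/mol reaction energy at M06-2X/6-311+G(d,p)//B3LYP-D3(BJ)/def2-SVP in the gas phase, in electronic energy, between the separate, relaxed molecules of the two sides. Then comes a -36.5 kcal/mol reaction energy at PBE0-D3(BJ)/def2-SVP//B3LYP-D3(BJ)/def2-SVP in the gas phase, in electronic energy, between the separate, relaxed molecules of the two sides. Its partner entry is a -28.5 kcal/mol reaction energy at PBE0-D3(BJ)/def2-TZVP//B3LYP-D3(BJ)/def2-SVP in the gas phase, in electronic energy, between the separate, relaxed molecules of the two sides. The remaining pair starts with a -33.9 kcal/mol reaction energy at ωB97X-D/def2-SVP//B3LYP-D3(BJ)/def2-SVP in the gas phase, in electronic energy, between the separate, relaxed molecules of the two sides. It closes with a -27.4 kcal/mol reaction energy at ωB97X-D/6-311+G(d,p)//B3LYP-D3(BJ)/def2-SVP in the gas phase, in electronic energy, between the separate, relaxed molecules of the two sides.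

That leaves the third question, taken level by level for the barrier. For the opening single point, with B3LYP-D3(BJ)/def2-SVP as the reference, M06-2X/6-311+G(d,p)//B3LYP-D3(BJ)/def2-SVP gives a barrier, counted from the separated molecules, that is 5.6 kcal/mol higher, in electronic energy in the gas phase. For the next entry, with B3LYP-D3(BJ)/def2-SVP as the reference, PBE0-D3(BJ)/def2-SVP//B3LYP-D3(BJ)/def2-SVP gives a barrier, counted from the separated molecules, that is 1.6 kcal/mol lower, in electronic energy in the gas phase. For its partner, with B3LYP-D3(BJ)/def2-SVP as the reference, PBE0-D3(BJ)/def2-TZVP//B3LYP-D3(BJ)/def2-SVP gives a barrier, counted from the separated molecules, that is 1.6 kcal/mol higher, in electronic energy in the gas phase. In the remaining pair, with B3LYP-D3(BJ)/def2-SVP as the reference, ωB97X-D/def2-SVP//B3LYP-D3(BJ)/def2-SVP gives a barrier, counted from the separated molecules, that is 3.9 kcal/mol higher, in electronic energy in the gas phase. And for the closing entry, with B3LYP-D3(BJ)/def2-SVP as the reference, ωB97X-D/6-311+G(d,p)//B3LYP-D3(BJ)/def2-SVP gives a barrier, counted from the separated molecules, that is 5.8 kcal/mol higher, in electronic energy in the gas phase.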